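Student: In `CC(C)C[C:3]#[N+:9][N-:6][C:4](C)=[O:2]>>CC(C)C[c:3]1[o:2][c:4](C)[n:6][n:9]1`, what happens to C3-O2, C3-N9, C4-O2 and N6-C4?

Tutor: Let us read the two drawings. As drawn, from left to right, this step is a ring closure of an N-acyl nitrile imine to a 1,3,4-oxadiazole. C3-O2 forms between the nitrile carbon C3 and the carbonyl oxygen O2, a new bond on the product side. No bond is lost outright; the other changes are in how the bonds are drawn. C3-N9 is a triple bond in the reactant and a double bond in the product. C4-O2 drops to a single bond. N6-C4 rises to a double bond. The reactant on the left is a nitrile imine. Its C3 carries an isobutyl group through the methylene end and is joined to N9, which bears the formal positive charge. N9 is bonded to N6, which bears the formal negative charge. N6 carries the acetyl group, whose carbon is C4, with O2 as its oxygen and a methyl group beside it. The product on the right has no formal charges. It is a five-membered ring of two carbons, two nitrogens and one oxygen. In that ring O2 stands between C3 and C4, and N9 is bonded to C3, N6 to C4.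

A reaction energy is the difference between the reactant and the product, each at its lowest located minimum; the energies are electronic, in the gas phase; only the level of the energy changes: the geometries are those of B3LYP-D3(BJ)/def2-SVP. At M06-2X/def2-TZVP this step's reaction energy is -36.1 kcal/mol; at ωB97M-V/def2-TZVP it is -39.5 kcal/mol: the reaction energy shifts by -3.4 kcal/mol. In this class, with 134 steps counted, the median shift is -3.3 kcal/mol, with eight of ten between -3.6 kcal/mol and -3.1 kcal/mol; this step is among those counted and lies inside that span. For a further step of this class, the estimate of the reaction energy at ωB97M-V/def2-TZVP is the value at M06-2X/def2-TZVP less 3.3 kcal/mol, with a margin of 0.3 kcal/mol (how far the span above reaches from its median); it is the shift's spread that the margin measures: how near either level comes to the true value is another matter. For this step the rule yields -36.1 kcal/mol less 3.3 kcal/mol, that is -39.4 kcal/mol, where ωB97M-V/def2-TZVP gives -39.5 kcal/mol; the difference, 0.1 kcal/mol, is inside the margin.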